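`n1snc2c1cc(/[NH+:6]=[C:7](\c1ccc(cc1)F)C)c(-c1ccccc1)c2.C[c:4]1[nH:1]cc[cH:2]1.c1ccc(OP([O-])(=O)Oc2ccccc2)cc1`

The forecaster pictured an electrophilic carbon at C7 in the step we write on the board: `n1snc2c1cc(/[NH+:6]=[C:7](\c1ccc(cc1)F)C)c(-c1ccccc1)c2.C[c:4]1[nH:1]cc[cH:2]1.c1ccc(OP([O-])(=O)Oc2ccccc2)cc1>>C1[NH+:1]=[C:4](C)[C@H:2](C=1)[C@@:7]([NH:6]c1c(cc2c(c1)nsn2)-c1ccccc1)(C)c1ccc(cc1)F.c1cc(ccc1)OP([O-])(Oc1ccccc1)=O`. As drawn, the step is an addition of an indole or pyrrole to an iminium ion, with a phosphate beside both. Reading the drawing, we see that C7 carries a methyl group and a fluorophenyl ring, that C2 is a ring carbon next to C4, and that C4 carries the ring's methyl group. C7-C2 forms. C7-N6 turns into a single bond in the product, and C4-N1 becomes a double bond there. The formal positive charge sits on N6 in the substrate and on N1 in the product, and the diphenyl phosphate appears unchanged on both sides.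

The forecaster expected several features to raise the barrier. A quaternary centre would form next to the biaryl amine, and that should cost energy. The forecaster reasoned that attack at a beta position would be less favourable than attack at the free alpha position. It also expected the incoming carbon to sit beside the ring methyl group. The forecaster argued that the phosphate would partly neutralise the iminium and stabilise the ion pair of the reactants. Dearomatising the pyrrole should add further cost.

Other features should lower the barrier. The forecaster reasoned that the methyl group would donate electron density to the pyrrole. It judged that the electron-poor benzothiadiazole ring would make the iminium more electrophilic. A phosphate bridging both nitrogen-hydrogen groups should stabilise the transition state. The forecaster assumed a small entropy penalty since the molecules would lie assembled. The forecaster concluded with one figure for the free energy barrier. The forecaster expected the dearomatised product to lie above the reactants, and it pictured a fairly late transition state with a clearly partial new bond. The forecaster inferred one distance for that bond from this picture.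

What is the barrier, then? The source of both geometries and energies is the neural network potential OrbMol v2. For everything we quote next, gas-phase free energy (Grimme's treatment of low modes, 298 K, 1 atm) is meant, measured from the reactant-side minimum, unless said otherwise; in that minimum the molecules form a single complex. On the board goes a barrier that comes to 24.5 kcal/mol. The blind guess of 18.0 kcal/mol for the barrier lay 6.5 kcal/mol too low. The second energy we write beside it is a 15.0 kcal/mol reaction energy from one end of the path to the other, with the products together as an ion pair. The path began from one starting conformer.

Now we turn to the bonds. GFN2-xTB yielded the Wiberg bond orders. For the new bond we write a bond order of 0.39 for C7-C2 at the saddle, beside a bond order of 1.30 for C7-N6. In the pyrrole ring we see a bond order of 1.23 for C2-C4 and a bond order of 1.42 for C4-N1. For the distances we write C7-C2 measuring 1.59 Å at the product end and C7-C2 measuring 2.10 Å at the transition state. The forecast of 2.05 Å for C7-C2 ended up 0.05 Å too short. The potential was fitted to ωB97M-V with def2-TZVPD. A fit to DFT on steps of this kind raised the energy of the saddle point by four tenths of a kcal/mol.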